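The question: what happens to the bonds in the step `C[Si-:2](C)[S@@H+:4]CC1CCC1>>C[SiH:2](C)[S:4]CC1CCC1`, and how high is its barrier?

Si2-H4 has to form and S4-H4 has to break, so H4 passes from S4 to Si2, two atoms joined by a bond drawn single on both sides. As drawn, from left to right, this step is a shift of a hydrogen from sulfur to silicon in the Lewis adduct of a silylene with a single thiol molecule, the second half of the insertion into the S-H bond, computed in the gas phase.

Si2 carries two methyl groups and a formal negative charge. S4 carries H4, a methylene group and a formal positive charge. That methylene group stands on a ring of four carbon atoms, and none of the ring's bonds is among those that form or break. In the product, Si2 and S4 are both drawn neutral, and Si2 holds the former H4.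

How long are the two reacting bonds at the transition state, where between reactant and product does it lie, and which way does electron density move between Si2 and S4?

The transition state, with a single imaginary frequency of 856i cm-1, has lengths of 1.70 Å for Si2-H4 and 1.60 Å for S4-H4 at the transition state. The path opens with S4-H4 measuring 1.35 Å at the reactant end of the path and closes with Si2-H4 measuring 1.50 Å at the product end of the path.

The charges are IAO charges and the bond orders are of Wiberg's kind, in the IAO basis, at B3LYP-D3(BJ)/def2-SVP. How far has each bond come? The optimised structure has an Si2-H4 bond order of 0.49 at the transition state and an S4-H4 bond order of 0.47. Si2-H4 stands at 54% of its change in bond order, and S4-H4 stands at 53% of its change in bond order. Si2-H4 and S4-H4 are about equally far along at the transition state, with a synchronicity of 0.99 at the transition state. This is a central transition state, and the path has a single stage.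

Now the electron density. The reactant end of the path has Si2 with a charge of 0.28 e at the reactant end of the path and S4 with a charge of 0.16 e. The transition state has Si2 with a charge of 0.50 e at the transition state and S4 with a charge of -0.08 e.

How high is the climb, and where does the step end? Here the level is ωB97M-V/def2-TZVP//B3LYP-D3(BJ)/def2-SVP in the gas phase, energies are told in electronic energy and a barrier is measured from the minimum at the reactant end of the path, save where something else is named. The calculation gives a barrier of 12.9 kcal/mol above the minimum at the reactant end of the path, in electronic energy at ωB97M-V/def2-TZVP//B3LYP-D3(BJ)/def2-SVP in the gas phase. The computed step closes with a -54.7 kcal/mol reaction energy between the minima at the two ends of the path, in electronic energy at ωB97M-V/def2-TZVP//B3LYP-D3(BJ)/def2-SVP in the gas phase.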